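`CS[C:7](=[S:2])[O:4][c:8]1ccc(OC(C)C)cc1>>CS[C:7]([S:2][c:8]1ccc(OC(C)C)cc1)=[O:4]`

`CS[C:7](=[S:2])[O:4][c:8]1ccccc1>>CS[C:7]([S:2][c:8]1ccccc1)=[O:4]`

As drawn, from left to right, either reaction is a 1,3 shift of an aryl group from oxygen to sulfur in O-aryl thiono compounds.

The one change between the two structures is on the benzene ring. The isopropoxy member has an isopropoxy group on the ring carbon para to C8; the hydrogen member has a plain hydrogen at that spot. The group is joined to the ring through its own oxygen, and its central carbon bears two methyl groups. Note for later: that ring carbon neither gains nor loses a bond and isn't next to an atom that does, so the group is further off, across the ring from C8.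

Everything else is shared. Each reactant has a central carbon, C7, with three partners: S2 by a double bond, O4 by a single bond, and a sulfur that carries a methyl group. O4 also links C7 to C8, the ring carbon. In both reactions the new bond is C8-S2, and C8-O4 breaks. The O4-C7 bond rises to a double bond, and C7-S2 drops to a single bond. The methyl-bearing sulfur stays on C7 throughout. Each product is a carbonyl compound: C7 is double-bonded to O4 and single-bonded to both sulfurs, with S2 carrying the ring, para-isopropoxy in the isopropoxy member and unsubstituted in the hydrogen member.

Two barriers that lie 1.0 kcal/mol or less apart count as too close to call; for either member a barrier is the height above the reactant at its lowest located minimum; each structure is the one optimised at B3LYP-D3(BJ)/def2-SVP, whatever the level of its energy; every barrier below is an electronic energy in the gas phase.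

At B3LYP-D3(BJ)/def2-SVP the calculation gives 42.3 kcal/mol for the isopropoxy member and 40.4 kcal/mol for the hydrogen member, a gap of 1.9 kcal/mol with the hydrogen member as the lower.

The isopropoxy member comes to a barrier of 44.0 kcal/mol at ωB97M-V/def2-TZVP, the hydrogen member to one of 41.9 kcal/mol; between the two lies a gap of 2.1 kcal/mol, the hydrogen member being the lower.

The barriers move by +1.7 kcal/mol for the isopropoxy member and by +1.5 kcal/mol for the hydrogen member between B3LYP-D3(BJ)/def2-SVP and ωB97M-V/def2-TZVP; the hydrogen member's barrier less the isopropoxy member's makes a gap of -1.9 kcal/mol before the change and of -2.1 kcal/mol after, a move of 0.2 kcal/mol.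

Over 160 counted pairs, made of 145 reactions of this class, by size, the median move is 1.7 kcal/mol for a barrier and 0.2 kcal/mol for a gap, and eight gaps of ten move by 0.4 kcal/mol or less; 41 of the pairs have a gap that is called at B3LYP-D3(BJ)/def2-SVP: at ωB97M-V/def2-TZVP the order is kept in 33 of these, turned round in none and too close to call in 8; this pair is one of those counted.

With a further pair of the class in view, take the gap at B3LYP-D3(BJ)/def2-SVP as the estimate of the gap at ωB97M-V/def2-TZVP, usually to within 0.4 kcal/mol; a barrier by itself moves by 1.7 kcal/mol in the median, at least twice as far as a gap (0.2 kcal/mol); these numbers leave aside how near either level comes to the truth.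

This pair's own move of the gap, 0.2 kcal/mol, lies within the 0.4 kcal/mol that covers eight cases of ten; the order of the two holds, with the hydrogen member the lower at B3LYP-D3(BJ)/def2-SVP as at ωB97M-V/def2-TZVP.

How often such an estimate holds was counted on some computed cases of the class; for further cases it may hold less often.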